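Study notes on one elimination. All the forecaster could see was the drawn reaction, the list of bonds that change, the level and the medium. What it could not see was any number from the calculation. The step as drawn: `CC(C)[C:5]1=[C:1](C)[CH2:7]C[CH2:4]1>>CC(C)[C:5]1=[CH:4]C[CH:7]=[C:1]1C.[H][H]`. As drawn, from left to right, this step is a loss of dihydrogen from a five-membered ring (a 1,4-elimination across the ring).

Read the ring first. It has five atoms: C5, C1, C7, an unlabelled methylene carbon and C4. The methyl group stands on C1 and the isopropyl group on C5, the two ends of the ring double bond. C7 is joined to C1 and carries H7. C4 is joined to C5 and carries H4. The methylene carbon bridges C7 and C4 and keeps its own two hydrogens. On the drawing, H4-H7 forms, while H4-C4 and C7-H7 break. C4-C5 and C1-C7 rise to double bonds, and C5-C1 drops to a single bond.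

Now the forecast, from those structures alone. The forecaster reasoned that the new H4-H7 and a conjugated diene would only partly pay for the loss of H4-C4 and C7-H7. It judged that the methyl and isopropyl groups could not change that cost. The forecaster concluded that the barrier would be high and committed to one figure for it. Both breaking bonds should be strongly stretched at the saddle point. The forecaster reasoned that their lengths would be almost identical, since only the two neighbouring groups would tell them apart. It expected H4-C4, on the isopropyl side, to be marginally the longer. Because the step should be markedly uphill, the forecaster expected a saddle point that would look like the products. It concluded that the transition state would be late.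

Then the calculation. For the energies, unless the sentence names something else, read every energy as electronic energy with zero-point energy at B3LYP-D3(BJ)/def2-TZVP on geometries from B3LYP-D3(BJ)/def2-SVP in the gas phase and every barrier as measured from the minimum at the reactant end of the path.

Barrier next. The calculation gives a 56.3 kcal/mol barrier in electronic energy with zero-point energy above the minimum at the reactant end of the path at B3LYP-D3(BJ)/def2-TZVP//B3LYP-D3(BJ)/def2-SVP in the gas phase. The blind forecast of 57.0 kcal/mol for the barrier in electronic energy with zero-point energy above the minimum at the reactant end of the path at B3LYP-D3(BJ)/def2-TZVP//B3LYP-D3(BJ)/def2-SVP in the gas phase lies 0.7 kcal/mol over the calculated value and counts as a hit. The overall step comes with a reaction energy that comes to 20.8 kcal/mol in electronic energy with zero-point energy between the minima at the two ends of the path at B3LYP-D3(BJ)/def2-TZVP//B3LYP-D3(BJ)/def2-SVP in the gas phase.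

Geometry, one breaking bond at a time. Take the bond to C4, which starts with H4-C4 measuring 1.11 Å at the reactant end of the path and arrives at H4-C4 measuring 1.57 Å at the transition state. The forecast of 1.52 Å for H4-C4 is 0.05 Å shorter than the calculated value and counts as a hit. On the other side of the ring, the optimised structures have C7-H7 measuring 1.11 Å at the reactant end of the path and C7-H7 measuring 1.57 Å at the transition state. The forecast of 1.50 Å for C7-H7 is 0.07 Å shorter than the calculated value and counts as a hit. Between the two departing atoms, the saddle point has H4-H7 measuring 1.00 Å, and the finished molecule has H4-H7 measuring 0.76 Å at the product end of the path.

For how far the electrons have moved, the charges are IAO charges and the bond orders are of Wiberg's kind, in the IAO basis, at B3LYP-D3(BJ)/def2-SVP. The three bonds that form or break show an H4-H7 bond order of 0.48 at the transition state, an H4-C4 bond order of 0.40 and a C7-H7 bond order of 0.40. The ring carbons show a C4-C5 bond order of 1.37, a C1-C7 bond order of 1.36 and a C5-C1 bond order of 1.43. On charge, the path links H4 with a charge of 0.12 e at the reactant end of the path to H4 with a charge of 0.00 e at the transition state. Its partner carbon runs from C4 with a charge of -0.24 e at the reactant end of the path to C4 with a charge of -0.17 e at the transition state.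

Last question: what does the saddle point look like? H4-H7 has made 48% of its change in bond order. H4-C4 has made 57% of its change in bond order, and C7-H7 has made 57% of its change in bond order. At the transition state, C7-H7 and H4-C4 are about equally far along. Along the path C7-H7 and H4-C4 change together, and along the path the bonds change in one stage. The three forming and breaking bonds have made 54% of their change in bond order on average at the transition state. The blind forecast that the transition state would be late does not hold: the saddle point is central.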